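The reaction as drawn is `COC(=O)[C:3]1=[C:1](c2ccco2)[C@H:8]2CC[C@@H:9]1[C:7]2=[O:4]>>COC(=O)[C:3]1=[CH:9]CC[CH:8]=[C:1]1c1ccco1.[C-:7]#[O+:4]`. Start with what sits around the reacting atoms. C3 bears the methyl ester group and C1 bears the furyl ring, and these two carbons share the ring double bond. Beside them stand the bridgehead carbons: C8 is joined to C1, and C9 is joined to C3. The ketone carbon C7, with its oxygen O4, spans C8 and C9, and a chain of two methylene groups links the same bridgeheads on the other side.

As drawn, from left to right, this step is a cheletropic loss of carbon monoxide from a cyclic ketone to a diene.

Reading the drawing, C8-C7 and C9-C7 break, and C7 leaves with O4 as carbon monoxide. C8-C1 and C3-C9 rise to double bonds, while C1-C3 drops to a single bond.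

From these structures one would expect the ester group and the furyl group to conjugate with the diene as it forms, and that should ease the climb. The forecaster judged that a bridged ketone like this would lose carbon monoxide a little above the range of simple thermal rearrangements. The forecaster expected the reaction to run moderately downhill in bare electronic energy. It reasoned that opening the bridged framework and forming the conjugated diene would outweigh the two broken carbon-carbon bonds, because the carbon-oxygen bond would gain triple-bond character.

Now for the energies. Unless something else is named, an energy here is an electronic energy at ωB97M-V/def2-TZVP on geometries from B3LYP-D3(BJ)/def2-SVP in the gas phase, and a barrier is counted from the reactant at its lowest located minimum. For this step the calculation arrives at a barrier in electronic energy above the reactant at its lowest located minimum at ωB97M-V/def2-TZVP//B3LYP-D3(BJ)/def2-SVP in the gas phase that comes to 40.6 kcal/mol. The blind forecast of 29.0 kcal/mol for the barrier in electronic energy above the reactant at its lowest located minimum at ωB97M-V/def2-TZVP//B3LYP-D3(BJ)/def2-SVP in the gas phase was 11.6 kcal/mol too low.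

A chemist will want to know what happens to that figure once the molecule's vibrations enter. Zero-point motion brings a barrier in electronic energy with zero-point energy above the reactant at its lowest located minimum at ωB97M-V/def2-TZVP//B3LYP-D3(BJ)/def2-SVP in the gas phase that comes to 37.7 kcal/mol. Enthalpy gives a barrier in enthalpy above the reactant at its lowest located minimum at ωB97M-V/def2-TZVP//B3LYP-D3(BJ)/def2-SVP in the gas phase that comes to 38.3 kcal/mol. Free energy, the kind a synthetic chemist usually reaches for, gives a barrier in free energy (harmonic, 1 atm) above the reactant at its lowest located minimum at ωB97M-V/def2-TZVP//B3LYP-D3(BJ)/def2-SVP in the gas phase that comes to 36.9 kcal/mol.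

The treatment of low modes after Grimme places each vibration's entropy between that of a harmonic oscillator and that of a free rotor, the softer the vibration the closer to the rotor, while zero-point energy and enthalpy stay harmonic. That treatment yields a barrier in free energy (low modes after Grimme, 1 atm) above the reactant at its lowest located minimum at ωB97M-V/def2-TZVP//B3LYP-D3(BJ)/def2-SVP in the gas phase that comes to 37.2 kcal/mol.

The standard state is the next setting to change. The harmonic treatment then shows a barrier in free energy (harmonic, 1 M) above the reactant at its lowest located minimum at ωB97M-V/def2-TZVP//B3LYP-D3(BJ)/def2-SVP in the gas phase that comes to 36.9 kcal/mol. The Grimme treatment then shows a barrier in free energy (low modes after Grimme, 1 M) above the reactant at its lowest located minimum at ωB97M-V/def2-TZVP//B3LYP-D3(BJ)/def2-SVP in the gas phase that comes to 37.2 kcal/mol.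

Next comes the starting point of the count. Anyone following the path from its own first minimum gets a barrier in electronic energy above the minimum at the reactant end of the path at ωB97M-V/def2-TZVP//B3LYP-D3(BJ)/def2-SVP in the gas phase that comes to 36.8 kcal/mol.

Last, where the step leads. The step has a reaction energy of 11.5 kcal/mol in electronic energy between the separate, relaxed molecules of the two sides at ωB97M-V/def2-TZVP//B3LYP-D3(BJ)/def2-SVP in the gas phase. The blind forecast of -12.0 kcal/mol for the reaction energy in electronic energy between the separate, relaxed molecules of the two sides at ωB97M-V/def2-TZVP//B3LYP-D3(BJ)/def2-SVP in the gas phase was 23.5 kcal/mol too low. The path has a reaction energy of 5.3 kcal/mol in electronic energy between the minima at the two ends of the path at ωB97M-V/def2-TZVP//B3LYP-D3(BJ)/def2-SVP in the gas phase. The path also has a reaction energy of 9.0 kcal/mol in electronic energy between the minima at the two ends of the path at B3LYP-D3(BJ)/def2-SVP in the gas phase.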